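Let us look at what sits around the reacting atoms in `C/[N:3]=[C:7](\C(F)(F)F)[O:4][c:9]1ccc(F)cc1>>C[N:3]([C:7](C(F)(F)F)=[O:4])[c:9]1ccc(F)cc1`. N3 carries a methyl group and is joined to C7 by a double bond. C7 bears the trifluoromethyl group and O4. O4 in turn is bonded to C9, a carbon of a benzene ring with a fluorine para to it.

On the right of the arrow, the same ring stands on N3. C9-N3 forms and C9-O4 breaks. Within the central unit, O4-C7 rises to a double bond and C7-N3 drops to a single bond. The methyl group stays on N3, and the trifluoromethyl group stays on C7.

As drawn, from left to right, this step is a Chapman rearrangement.

We have the saddle point and the minima on both sides as optimised at B3LYP-D3(BJ)/def2-SVP, and each of the other levels is a single point on those geometries. How high does this saddle point stand? How far does that number differ from level to level, and which way does each shift go?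

One convention for the board: unless the sentence names something else, read every energy as electronic energy at B3LYP-D3(BJ)/def2-SVP in the gas phase and every barrier as measured from the reactant at its lowest located minimum.

We start with the shifts, taking one functional with two basis sets and then a second functional. In electronic energy in the gas phase, the change from B3LYP-D3(BJ)/def2-SVP to M06-2X/6-31G(d)//B3LYP-D3(BJ)/def2-SVP raises the barrier, counted from the reactant at its lowest located minimum, by 5.4 kcal/mol. Staying with that functional, we turn to the other basis set: in electronic energy in the gas phase, the change from B3LYP-D3(BJ)/def2-SVP to M06-2X/6-311+G(d,p)//B3LYP-D3(BJ)/def2-SVP raises the barrier, counted from the reactant at its lowest located minimum, by 3.8 kcal/mol. On that same basis set we now change the functional: in electronic energy in the gas phase, the change from B3LYP-D3(BJ)/def2-SVP to ωB97X-D/6-311+G(d,p)//B3LYP-D3(BJ)/def2-SVP moves the barrier, counted from the reactant at its lowest located minimum, by 0.2 kcal/mol: the two values count as about the same.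

Now the barriers themselves, with the geometry's own level at the head of the column. There the calculation gives a 44.7 kcal/mol barrier in electronic energy above the reactant at its lowest located minimum at B3LYP-D3(BJ)/def2-SVP in the gas phase. The first of the single points comes to a 50.1 kcal/mol barrier in electronic energy above the reactant at its lowest located minimum at M06-2X/6-31G(d)//B3LYP-D3(BJ)/def2-SVP in the gas phase. Next on the board we write a 48.5 kcal/mol barrier in electronic energy above the reactant at its lowest located minimum at M06-2X/6-311+G(d,p)//B3LYP-D3(BJ)/def2-SVP in the gas phase. The column closes with a 44.9 kcal/mol barrier in electronic energy above the reactant at its lowest located minimum at ωB97X-D/6-311+G(d,p)//B3LYP-D3(BJ)/def2-SVP in the gas phase.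

What separates the two ends of the step, the structure with the ring on O4 and the structure with the ring on N3? We begin again at the geometry's own level, with a -21.9 kcal/mol reaction energy in electronic energy between the reactant and the product, each at its lowest located minimum at B3LYP-D3(BJ)/def2-SVP in the gas phase. The first single point has a -19.8 kcal/mol reaction energy in electronic energy between the reactant and the product, each at its lowest located minimum at M06-2X/6-31G(d)//B3LYP-D3(BJ)/def2-SVP in the gas phase. Then we write a -21.5 kcal/mol reaction energy in electronic energy between the reactant and the product, each at its lowest located minimum at M06-2X/6-311+G(d,p)//B3LYP-D3(BJ)/def2-SVP in the gas phase. The column ends with a -24.0 kcal/mol reaction energy in electronic energy between the reactant and the product, each at its lowest located minimum at ωB97X-D/6-311+G(d,p)//B3LYP-D3(BJ)/def2-SVP in the gas phase.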